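What could the forecaster see? The drawn structures, the list of bonds that change, the level and the medium. What stayed hidden was every number. I start from the same place.

The reaction is `CC(=O)[C:5](C)=[N+:2]=[N-:1].N#C[C:6]#[CH:9]>>CC(=O)[C@@:5]1(C)[N:2]=[N:1][C:6](C#N)=[CH:9]1`. To fix the names: partner A is `CC(=O)[C:5](C)=[N+:2]=[N-:1]`, which bears N1, N2 and C5, and partner B is `[CH:9]#[C:6]C#N`, which bears C6 and C9. I read the bonds off the drawing. C5-C9 forms. N1-C6 forms. That closes a ring, and the reacting atoms at the transition state make a ring of five. The path is the one with the acetyl carbonyl group s-trans to the C5-N2 double bond. An acetyl group and a methyl group stand on C5. A cyano group stands on C6, and C9 carries a hydrogen.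

Now the forecast. The forecaster reasoned that C5 is the nucleophilic end of the dipole. It thought that the acetyl group next to C5 pulls electron density away, and that this should make the climb harder. The forecaster argued that the cyano group makes C9 the electrophilic carbon, since charge arriving there could spread into the nitrile. The attack of C5 on C9 was expected to be the main interaction. The contact between N1 and C6 was expected to be the longer of the two at the saddle point. The forecaster assumed a strongly exergonic ring closure, so it expected the saddle point to come early. For the barrier, the forecaster reasoned that the electronic part should be joined by an entropic cost for bringing two molecules together.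

I turn to the calculation, geometry before anything else. The optimised saddle point has a single imaginary frequency of 445i cm-1, and it shows C5-C9 at 2.10 Å at the transition state. On that distance, the forecast of 2.20 Å for C5-C9 came out 0.10 Å too long, which counts as a hit. The second contact comes next: the same structure has N1-C6 at 2.42 Å. The forecast of 2.60 Å for N1-C6 came out 0.18 Å too long. For scale I keep the finished ring in mind, with C5-C9 at 1.49 Å at the product end of the path and N1-C6 at 1.44 Å.

How far have the bonds come? I need a convention here: by bond order is meant the Wiberg bond order in the IAO basis, by charge the IAO charge, at B3LYP-D3(BJ)/def2-SVP. With it, C5-C9 has covered 36% of the way to its product bond order at the transition state, and N1-C6 has covered 20% of the way to its product bond order. I also note that on average the two forming bonds stand at 28% of their change in bond order. As to where the saddle point lies on the path, the blind forecast that the transition state would be early holds: this is an early transition state.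

What do the electrons do meanwhile? In the computed charges, partner A has given up 0.19 e of charge at the transition state. The frontier orbitals give the two gaps, and the gap from the HOMO of partner B to the LUMO of partner A at B3LYP-D3(BJ)/def2-SVP, 6.7 eV, is larger than the gap from the HOMO of partner A to the LUMO of partner B at B3LYP-D3(BJ)/def2-SVP, 4.8 eV.

Only the energy is left. One statement before any value: barriers are counted from the separated molecules; unless something else is named they are given in free energy (harmonic, 1 atm), in the gas phase, at ωB97M-V/def2-TZVP//B3LYP-D3(BJ)/def2-SVP. I look at the far side of the path, where the calculation finds a reaction energy of -32.8 kcal/mol in free energy (harmonic, 1 atm) between the separate, relaxed molecules of the two sides at ωB97M-V/def2-TZVP//B3LYP-D3(BJ)/def2-SVP in the gas phase. Then the climb itself, which comes out as a 24.8 kcal/mol barrier in free energy (harmonic, 1 atm) above the separated molecules at ωB97M-V/def2-TZVP//B3LYP-D3(BJ)/def2-SVP in the gas phase. Set against this number, the blind forecast of 24.0 kcal/mol for the barrier in free energy (harmonic, 1 atm) above the separated molecules at ωB97M-V/def2-TZVP//B3LYP-D3(BJ)/def2-SVP in the gas phase came out 0.8 kcal/mol too low, which counts as a hit.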